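The forecaster could see two drawn molecules, the list of bonds that change, and the method that was to be applied. It could see no length, no bond order and no energy from the calculation itself.

What do the structures show? In the labelled reaction `C[CH:2](C)O.N[NH:5][CH:7]=O>>C[C:2](C)(O)[CH:7]=O.N[NH2:5]`, partner A is `C[CH:2](C)O`, which bears C2 and H2, and partner B is `N[NH:5][CH:7]=O`, which bears N5 and C7. C2 carries two methyl groups, a hydroxyl group and H2. N5 stands between an amino group and the formyl carbon C7. The bond C2-C7 forms and the bond H2-N5 forms, while C2-H2 breaks and N5-C7 breaks. The reacting atoms C2, H2, N5 and C7 make a ring of four atoms at the transition state.

How did the forecaster get from there to a barrier? The forecaster reasoned that a ring of four atoms, closed with no help from a base or a metal, would be a poor arrangement for moving four bonds at once. It reasoned that H2 would have to bridge a carbon and a nitrogen while C7 bonds to a carbon that already bears three other groups. The forecaster thought that the methyl groups and the hydroxyl group would weaken C2-H2 somewhat. It argued that delocalisation from N5 into the carbonyl group would strengthen N5-C7, so that breaking this bond would cost extra. From all this the forecaster expected a very high barrier.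

What did it picture for the geometry? The forecaster expected the new carbon-carbon bond to be long and only partly made at the saddle point. It expected H2 to sit roughly midway between C2 and N5. The forecaster judged that all four bond changes would be about equally advanced, and it guessed a central transition state.

How long is the new carbon-carbon bond? The optimised saddle point has C2-C7 at 2.23 Å at the transition state, to be set beside C2-C7 at 1.54 Å at the product end of the path. On this distance, the blind forecast of 2.10 Å for C2-C7 at the transition state came out 0.13 Å too short, which counts as a hit.

Where does the migrating hydrogen stand? In the same structure one finds H2-N5 at 1.17 Å and C2-H2 at 1.58 Å. H2 thus lies further towards N5 than the roughly midway position that the forecaster expected. The forecast of 1.32 Å for H2-N5 came out 0.15 Å too long, which counts as a hit.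

What of the bond that C7 gives up? The computed path starts with N5-C7 at 1.35 Å at the reactant end of the path, and the saddle point has N5-C7 at 1.58 Å at the transition state.

How far has each bond come? A convention is needed here: the bond orders are of Wiberg's kind, in the IAO basis and the charges are IAO charges, at B3LYP-D3(BJ)/def2-SVP. By that count, C2-H2 has made 75% of its change in bond order at the transition state, and H2-N5 has made 62% of its change in bond order. On the side of the formyl carbon, N5-C7 has made 44% of its change in bond order, and C2-C7 has made 34% of its change in bond order. The bond changes are thus less evenly advanced than the forecaster expected, with those at H2 ahead of those at C7. Over the whole ring, on average the four forming and breaking bonds stand at 54% of their change in bond order. Regarding the place of the saddle point on the path, the blind forecast that the transition state would be central holds: the saddle point is central.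

What does it cost to bring the two molecules into this shape? The convention for the energies comes in at this point: barriers are counted from the separated molecules; unless something else is named they are given in electronic energy, in the gas phase, at ωB97M-V/def2-TZVP//B3LYP-D3(BJ)/def2-SVP. Split into its parts, the 53.8 kcal/mol of electronic energy to distort partner A, the 22.6 kcal/mol of electronic energy to distort partner B and the electronic interaction energy of -2.6 kcal/mol between them add up to the barrier of 73.8 kcal/mol in electronic energy above the separated molecules at B3LYP-D3(BJ)/def2-SVP in the gas phase.

How high is the barrier at the reference method? The calculation gives a barrier of 77.9 kcal/mol in electronic energy above the separated molecules at M06-2X/def2-TZVP//B3LYP-D3(BJ)/def2-SVP in the gas phase. The last value to place is a barrier of 78.1 kcal/mol in electronic energy above the separated molecules at ωB97M-V/def2-TZVP//B3LYP-D3(BJ)/def2-SVP in the gas phase. For this height, the blind forecast of 70.0 kcal/mol for the barrier in electronic energy above the separated molecules at ωB97M-V/def2-TZVP//B3LYP-D3(BJ)/def2-SVP in the gas phase came out 8.1 kcal/mol too low.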